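In `O=[C:9]=[CH:6]/[CH:1]=[C:3](/Oc1ccccc1)[CH:4]=[CH2:2]>>O=[C:9]1[CH2:2][CH:4]=[C:3](Oc2ccccc2)[CH:1]=[CH:6]1`, the reactant is an open chain with the ketene carbon C9 at one end and the methylene carbon C2 at the other. C9 is doubly bonded both to the oxygen and to C6 and bears no hydrogen; C2 carries two hydrogens and is doubly bonded to C4. C6 and C4, the atoms next to these two ends, each bear one hydrogen. The one group on the chain beyond the ketene oxygen is the phenoxy group, attached through its oxygen to C3, which stands two bonds from C2 and three bonds from C9. The step drawn here, read from left to right, is a six-electron ring closure of a dienylketene to a cyclohexa-2,4-dienone. The product is a ketone whose carbonyl carbon lies in a six-membered carbocycle with two carbon-carbon double bonds, and the phenoxy group is attached to one of these double bonds. On the product side C9 and C2 are joined: C9-C2 is the new bond, and no connection between two atoms is lost. C9-C6 drops to a single bond, which leaves the oxygen as the one doubly bonded partner of C9. C6-C1 rises to a double bond, C1-C3 drops to a single bond, C3-C4 rises to a double bond, and C4-C2 drops to a single bond. On the product side C2 is a ring methylene next to the ketone group. The class is one in which one molecule becomes another; everything here is at B3LYP-D3(BJ)/def2-SVP in the gas phase, the geometries and harmonic frequencies too; the two reaction energies told here are taken between the minima at the two ends of the path, as the product side's energy less the reactant side's; free energies are for ideal gases at 298.15 K, each species at 1 atm. The correction of this step is +2.7 kcal/mol: its reaction energy is -29.2 kcal/mol in electronic energy and -26.5 kcal/mol in free energy. The number of molecules stays the same, so translation and nearly all rotation carry over: the entropy term alone comes to +1.5 kcal/mol; zero-point energy and thermal enthalpy make up the other +1.2 kcal/mol of the correction. Whatever the class, over 550 computed steps in which one molecule becomes another, the largest with 23 non-hydrogen atoms, the corrections have their median at +0.7 kcal/mol; -1.8 kcal/mol to +3.6 kcal/mol holds four in five; for any such step of a class not counted here: add 0.7 kcal/mol to its electronic reaction energy; margin 2.9 kcal/mol. Narrowed to this class (67 counted steps) the median correction is +2.8 kcal/mol and four in five fall between +2.4 kcal/mol and +3.3 kcal/mol; this step lies inside that range. On a further step of the class the estimate of the reaction energy in free energy is its electronic reaction energy plus 2.8 kcal/mol, give or take 0.5 kcal/mol, that range's farthest reach from its median; the two margins come from how far the corrections scatter; the error of the level itself is in neither. Here the rule by the count of molecules yields -28.5 kcal/mol and the calculation -26.5 kcal/mol: a gap of 2.0 kcal/mol, inside that rule's margin of 2.9 kcal/mol. The class's rule yields -29.2 kcal/mol plus 2.8 kcal/mol, that is -26.4 kcal/mol, and leaves 0.1 kcal/mol to the computed -26.5 kcal/mol: inside the class's margin of 0.5 kcal/mol; on this step the class's rule is the closer of the two.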